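How far along its path does the saddle point of this step lie, and how does that compare with other steps of its kind?

Begin at the reactant end of the path, before any bond has started to change. There we have the open-chain ether `C=COC/C=C/OC(C)C`. The step as drawn, with labels on the reacting atoms, is `CC(C)O/[CH:6]=[CH:9]/[CH2:3][O:8][CH:4]=[CH2:2]>>CC(C)O[C@H:6]([CH2:2][CH:4]=[O:8])[CH:9]=[CH2:3]`. The step drawn here, read from left to right, is a Claisen-type [3,3]-sigmatropic rearrangement of an allyl vinyl or allyl aryl ether, sulfide or amine.

Let us walk along the chain of the reactant, one labelled atom at a time. C2 is a terminal methylene carbon, joined by a double bond to C4. C4 carries one hydrogen and is bonded to O8, which gives the vinyl part of the ether. O8 is bonded to C3, a methylene carbon. C3 is bonded to C9, which carries one hydrogen and is joined by a double bond to C6. C6 carries one hydrogen and an isopropoxy group. Across C9-C6, that group and C3 are drawn trans.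

Now look at the other end of the path, `[CH2:3]=[CH:9][C@@H:6]([CH2:2][CH:4]=[O:8])OC(C)C`. Here C6 is bonded to C2, and C2 is bonded to C4, which now belongs to an aldehyde group with O8 as its oxygen. C9 and C3 make up a terminal vinyl group on C6.

Comparing the two drawings gives the changes. One new bond appears: C2-C6 forms. One bond goes: O8-C3 breaks. C4-O8 rises to a double bond. C3-C9 rises to a double bond. C2-C4 drops to a single bond. C9-C6 drops to a single bond.

What do the reacting atoms bear? C2, C3, C4 and C9 carry only hydrogens beyond their bonds within the chain. The one substituent is the isopropoxy group on C6, attached through its own oxygen, which has no label and stands outside the list of changing bonds. It stays on C6 from end to end. In the product C6 has four different groups: the isopropoxy group, a hydrogen, C2 and C9. It is drawn as a stereocentre with a defined configuration.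

Neither end of the path has a ring as drawn. At the saddle point, C2, C4, O8, C3, C9 and C6 form a ring of six atoms, in a boat shape.

At B3LYP-D3(BJ)/def2-SVP in the gas phase: electronic energies, counted from the minimum at the reactant end of the path; a bond's progress is the share made of its change in Wiberg bond order between the path's two ends. 29.0 kcal/mol up to the saddle point, -7.5 kcal/mol from end to end of the path. The saddle point has C2-C6 at 2.46 Å (bond order 0.26) and O8-C3 at 2.11 Å (bond order 0.29). The 2,117 steps of its class, computed alike, have a median of 44% for how far the two forming and breaking bonds have come at the saddle point, and eight of ten lie between 37% and 54%; here it is 48% on the mean: this step lies inside that span. Up to a reaction energy of -16.3 kcal/mol, their median, these steps make up the more downhill half, with saddle points at a median of 41%; the other half at 46%: in this class the bonds have come less far at the saddle points of the more downhill steps; this step is of the less downhill half. Three classes computed alike, in the order of their median reaction energies, each with that median and with the median of how far the bonds have come at its saddle points: 165 steps of the kind a Curtius rearrangement: -47.7 kcal/mol, 35%; this step's own class, 2,117 steps: -16.3 kcal/mol, 44%; 408 steps of the kind a cheletropic loss of sulfur dioxide from a 3-sulfolene to a diene: +1.1 kcal/mol, 54%. On a next step of this step's class allow for 10 points to either side of the class's median: eight of ten or more of its steps lie within that; less far the more downhill that next step is. At the more reliable ωB97M-V/def2-TZVP the median reaction energy for the Curtius rearrangement would be about -56 kcal/mol in place of -47.7 kcal/mol. At ωB97M-V/def2-TZVP the median reaction energy for the cheletropic loss of sulfur dioxide from a 3-sulfolene to a diene would be about +14 kcal/mol in place of +1.1 kcal/mol.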